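Student: Here is the step, `CCC[C:7]1=[C:1](C)[C@@H:4]2CC[C@H:8]1[C:5]2=[O:6]>>CCC[C:7]1=[CH:8]CC[CH:4]=[C:1]1C.[C-:5]#[O+:6]`; what happens at its reacting atoms?

Tutor: Start with the groups. The carbonyl carbon C5 carries O6 and is bonded to C4 and C8, and each of these two carbons bears one hydrogen. C4 has C1 as a neighbour, and C1 carries a methyl group. C8 has C7 as a neighbour, and C7 carries a propyl group; C1 and C7 are joined by a double bond. A chain of two methylene groups forms a further link between C4 and C8. The step drawn here, read from left to right, is a cheletropic loss of carbon monoxide from a cyclic ketone to a diene. The reactant `CCC[C:7]1=[C:1](C)[C@@H:4]2CC[C@H:8]1[C:5]2=[O:6]` is a bridged bicyclic ketone: a six-membered carbon ring with the carbonyl carbon as a bridge across it. The product side holds two separate molecules: the diene `CCC[C:7]1=[CH:8]CC[CH:4]=[C:1]1C`, a single six-membered ring with two double bonds, and carbon monoxide `[C-:5]#[O+:6]`. Two bonds break, C4-C5 and C8-C5, and no new bond joins a fresh pair of atoms. C4-C1 rises to a double bond, and C7-C8 rises to a double bond. C1-C7 drops to a single bond. C5-O6 is drawn as a triple bond on the product side, with a formal negative charge on C5 and a formal positive charge on O6.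

Each reaction energy is taken between the separate, relaxed molecules of the two sides; electronic energies in the gas phase are used throughout; both levels are run on one set of geometries, from B3LYP-D3(BJ)/def2-SVP. From M06-2X/def2-TZVP to ωB97M-V/def2-TZVP this step's reaction energy goes from 8.0 kcal/mol to 10.2 kcal/mol, a shift of +2.2 kcal/mol. In this class, with 454 steps counted, the shift has its median at +1.8 kcal/mol; +1.0 kcal/mol to +2.6 kcal/mol holds eight of ten; this step is among those counted and lies inside that span. As to a further step of the class, its reaction energy at M06-2X/def2-TZVP plus 1.8 kcal/mol stands for the one at ωB97M-V/def2-TZVP, allowing 0.8 kcal/mol, that span's farthest reach from its median; such a margin covers the move from one level to the other and says nothing of the error left at the second. Applied to this step, the rule turns 8.0 kcal/mol into 9.8 kcal/mol (plus 1.8 kcal/mol), where ωB97M-V/def2-TZVP gives 10.2 kcal/mol, a gap of 0.4 kcal/mol, inside the margin.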